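`COC(=O)[c:5]1[n:7][n:1][cH:10][n:6][n:2]1.Br[C:9]#[CH:3]`

What has to be made and what has to go between C5, C9, C10 and C3? Read it off the reaction as drawn: `COC(=O)[c:5]1[n:7][n:1][cH:10][n:6][n:2]1.Br[C:9]#[CH:3]>>COC(=O)[C@@:5]12[N:7]=[N:1][C@@H:10]([N:6]=[N:2]1)[CH:3]=[C:9]2Br`. As drawn, from left to right, this step is a Diels-Alder reaction of an azine with an alkyne.

On the left you have two molecules. One is a six-membered ring of four nitrogens and two carbons, running C5, N7, N1, C10, N6, N2, with a methyl ester group on C5 and a hydrogen on C10. The other is an alkyne with the triple bond C9-C3, a bromine on C9 and a hydrogen on C3. Which bonds are new on the right? There are two: C5-C9 forms and C10-C3 forms. Which are gone? No pair of bonded atoms comes apart. What happens to the bonds already there? C9-C3 drops to a double bond. C5-N7, C5-N2, N1-C10 and N6-C10 each drop to a single bond. N7-N1 rises to a double bond, and so does N2-N6. What do you have on the right, then? You have one bicyclic molecule: C5 and C10 are its bridgeheads, joined by three two-atom bridges, N7-N1, N2-N6 and C3-C9.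

A reaction energy is the difference between the separate, relaxed molecules of the two sides; one set of geometries, optimised at B3LYP-D3(BJ)/def2-SVP, serves both levels; the energies are electronic, in the gas phase. At B3LYP-D3(BJ)/def2-SVP this step's reaction energy is -45.8 kcal/mol; at B3LYP-D3(BJ)/def2-TZVP it is -41.7 kcal/mol; that is a shift of +4.1 kcal/mol. Over 182 counted steps of this class, the shift has its median at +5.2 kcal/mol; +4.1 kcal/mol to +6.1 kcal/mol holds eight of ten; this step is among those counted and lies at the lower end of that span. For a further step of this class, add 5.2 kcal/mol to its reaction energy at B3LYP-D3(BJ)/def2-SVP to estimate the one at B3LYP-D3(BJ)/def2-TZVP, with a margin of 1.1 kcal/mol, that span's farthest reach from its median; such a margin covers the move from one level to the other and says nothing of the error left at the second. For this step the rule yields -45.8 kcal/mol plus 5.2 kcal/mol, that is -40.6 kcal/mol, where B3LYP-D3(BJ)/def2-TZVP gives -41.7 kcal/mol, 1.1 kcal/mol away, inside the margin; the rule aside, 4.1 kcal/mol separates the value at B3LYP-D3(BJ)/def2-SVP from the value at B3LYP-D3(BJ)/def2-TZVP.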